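The bonds to be made and broken can be read straight off the drawing: `CC[C:8]#[N+:1][CH2-:4].C[C:3]([N+](=O)[O-])=[CH2:2]>>CC[C:8]1=[N:1][CH2:4][CH2:2][C@@:3]1(C)[N+](=O)[O-]`. As drawn, from left to right, this step is a 1,3-dipolar cycloaddition of a nitrile ylide to an alkene.

C8-C3 forms and C4-C2 forms: these are the two new bonds on the product side. C3-C2 drops to a single bond, and the drawing shows no bond lost outright. On the left stand two molecules. The ylide is a chain of three atoms: C4 is a methylene end with a formal negative charge, N1 has a formal positive charge, and C8 carries an ethyl group, with a triple bond joining N1 to C8. The alkene partner is a nitroalkene: C2 is its methylene end, double-bonded to C3, and C3 carries a methyl group and a nitro group. On the right stands a single molecule, a cyclic imine whose five-membered ring holds four carbons and one nitrogen. The new bond at C3 joins the carbon bearing the ethyl group to the carbon bearing the methyl and nitro groups, and the new bond at C2 joins two methylene carbons. The ylide's triple bond appears as a carbon-nitrogen double bond in the ring, and the formal charges on C4 and N1 are gone. C3 is now a ring carbon with no hydrogen and a stereocentre, drawn as a single enantiomer.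

The level is B3LYP-D3(BJ)/def2-SVP in the gas phase, for geometries and harmonic frequencies too; throughout this class two molecules become one; for both reaction energies the reactant side's energy is taken off the product side's: a difference between the separate, relaxed molecules of the two sides; 298.15 K, every species an ideal gas at 1 atm. For this step the calculation gives a reaction energy of -72.8 kcal/mol in electronic energy and of -53.2 kcal/mol in free energy: its correction is +19.6 kcal/mol. +15.2 kcal/mol is the entropy term by itself: two freely moving molecules have become one, which trades translation and rotation for vibration; zero-point energy and thermal enthalpy make up the other +4.4 kcal/mol of the correction. Over all 22,021 computed steps in which two molecules become one, whatever their class, none larger than 28 non-hydrogen atoms, the corrections centre on a median of +18.1 kcal/mol, with four in five between +16.1 kcal/mol and +19.7 kcal/mol; where no class is known, add 18.1 kcal/mol to the electronic reaction energy and keep a margin of 2.0 kcal/mol. That margin comes from the classes counted, most of them cycloadditions, and does not hold for every class: many steps that join two molecules add only about 15 kcal/mol. Narrowed to this class (262 counted steps) the median correction is +19.4 kcal/mol and four in five fall between +18.3 kcal/mol and +20.3 kcal/mol; this step's own correction lies inside that range. For a further step of the class: add 19.4 kcal/mol to its electronic reaction energy to obtain the one in free energy; margin 1.1 kcal/mol (how far that range reaches from its median); both margins are on the correction between the two kinds of energy, neither on the level's own error. On this step the coarser rule gives -54.7 kcal/mol against -53.2 kcal/mol computed: 1.5 kcal/mol apart, inside the coarser rule's margin of 2.0 kcal/mol. The class's rule, worked likewise: -72.8 kcal/mol plus 19.4 kcal/mol gives -53.4 kcal/mol, 0.2 kcal/mol from the computed -53.2 kcal/mol, inside the class's margin of 1.1 kcal/mol; of the two the class's rule lands nearer.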